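We start at the reactant end, with the two partners side by side and every bond still as drawn. On the left of the board is `[CH:7]#[N+:5][CH2-:4]`: three heavy atoms in a row, C7, N5 and C4, with the formal positive charge on N5 and the formal negative charge on the methylene carbon C4. On the right is `COC(=O)[C:9]#[C:1]C(F)(F)F`, an alkyne whose carbon C9 bears the methyl ester group and whose carbon C1 bears the trifluoromethyl group. The product we are heading for is `COC(=O)[C:9]1=[C:1](C(F)(F)F)[CH:7]=[N:5][CH2:4]1`.

Let us read off what has to happen. C7-C1 forms, and C4-C9 forms, so a ring closes through C7, N5, C4, C9 and C1. The triple bond C7-N5 drops to a double bond, and the triple bond C1-C9 drops to a double bond. At the saddle point the reacting atoms form a ring of five atoms.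

Now the open questions. Where on the path does the transition state lie? How high is it? How far has each of the two new carbon-carbon bonds come there, and where does each of them pass the midpoint of its change? Do the bonds change in one go or with a pause between them?

We need conventions before any number goes on the board: the charges are IAO charges and the bond orders are of Wiberg's kind, in the IAO basis. For the energies, the level is B3LYP-D3(BJ)/def2-SVP in the gas phase and the energies are given in electronic energy, unless something else is named; a barrier is counted from the complex of the two partners.

We walk forward from the complex and look for the top of the profile. In the calculation, the transition state comes at 14% of the stretch of the path in which the bonds change, and judged by how far the bond changes have come, the transition state is early. What we want to see there is the separation across the two gaps, C7 to C1 and C4 to C9; the optimised path shows that at 14% of the stretch of the path in which the bonds change the electronic energy at B3LYP-D3(BJ)/def2-SVP in the gas phase is 1.1 kcal/mol above the complex of the two partners, with C7-C1 at 2.38 Å (bond order 0.19), C4-C9 at 2.80 Å (0.10).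

For the height, the path's own level yields a barrier of 1.1 kcal/mol in electronic energy above the complex of the two partners at B3LYP-D3(BJ)/def2-SVP in the gas phase. Right beside it we write the single-point value on the same geometry, a barrier of 2.0 kcal/mol in electronic energy above the complex of the two partners at ωB97M-V/def2-TZVP//B3LYP-D3(BJ)/def2-SVP in the gas phase.

Beyond the top we follow each new bond on its own. On the side of the trifluoromethyl group, C7-C1 reaches half of its change at 40% of the stretch of the path in which the bonds change. On the ester side, C4-C9 reaches half of its change at 60% of that stretch. As for a pause on the way, along the path the bonds change in one stage.

What remains is the product end, where we look at the two ring bonds and at the energy of the closed ring: at 99% of the stretch of the path in which the bonds change the electronic energy at B3LYP-D3(BJ)/def2-SVP in the gas phase is 71.0 kcal/mol below the complex of the two partners, with C7-C1 at 1.50 Å (bond order 1.05), C4-C9 at 1.57 Å (0.96).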